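`[CH2:2]=[N+:6]=[N-:3].COC[CH:4]=[CH2:7]`

Two bonds have to be made in this case, C2-C7 and N3-C4. No bond of the drawn structures breaks outright. The partners are `[CH2:2]=[N+:6]=[N-:3]`, in which the methylene carbon C2 is joined to the central nitrogen N6 and N6 to the terminal nitrogen N3, and `COC[CH:4]=[CH2:7]`, whose terminal alkene carbon C7 is joined to C4, the carbon that bears the methoxymethyl group. The product is `COC[C@H:4]1[N:3]=[N:6][CH2:2][CH2:7]1`. In it C2 is attached to C7 and N3 to C4, so a ring closes that holds C2, N6, N3, C4 and C7. As drawn, C2-N6 drops to a single bond, and C7-C4 drops to a single bond as well. At the transition state the reacting atoms form a ring of five atoms.

The drawn structures leave several matters open. How high is the barrier? Where on the path does the transition state lie? How far has each of the two new bonds come at a given point of the path, and does the change of the bonds fall into one stage or into several?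

Two conventions are needed for what comes next. On the bonding side, by bond order is meant the Wiberg bond order in the IAO basis, by charge the IAO charge. On the energy side, unless something else is named, an energy here is an electronic energy at B3LYP-D3(BJ)/def2-SVP in the gas phase, and a barrier is counted from the complex of the two partners.

The height of the climb is taken up here. The optimised saddle point corresponds to a barrier in electronic energy above the complex of the two partners at B3LYP-D3(BJ)/def2-SVP in the gas phase that comes to 15.1 kcal/mol. A single-point treatment on the same geometry yields a barrier in electronic energy above the complex of the two partners at ωB97M-V/def2-TZVP//B3LYP-D3(BJ)/def2-SVP in the gas phase that comes to 17.9 kcal/mol.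

As to its place on the path, the transition state comes at 39% of the stretch of the path in which the bonds change. In the terms of the calculation, judged by how far the bond changes have come, the transition state is early.

The next thing to look at is the pair of contacts between the two partners just past the saddle point, where the carbon-carbon and the nitrogen-carbon distances can be read side by side with their bond orders. In the computed path, 48% into the stretch of the path in which the bonds change, the electronic energy at B3LYP-D3(BJ)/def2-SVP in the gas phase stands at 13.5 kcal/mol above the complex of the two partners; C2-C7 is 2.09 Å long (bond order 0.53), N3-C4 is 2.25 Å long (0.39).

For each new bond the calculation also locates its own midpoint of change. For the carbon-carbon bond, C2-C7 is half changed at 46% of the stretch of the path in which the bonds change. For the nitrogen-carbon bond, N3-C4 is half changed at 55% of that stretch. What can be said on the shape of the whole process is this much: along the path the bonds change in one stage.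

What remains is the product end of the stretch, where the ring atoms C2, C7, C4 and N3 are to be inspected once again for lengths and bond orders, and the energy for its position relative to the complex. At that end, 100% into the stretch of the path in which the bonds change, the electronic energy at B3LYP-D3(BJ)/def2-SVP in the gas phase stands at 24.8 kcal/mol below the complex of the two partners; C2-C7 is 1.56 Å long (bond order 0.98), N3-C4 is 1.65 Å long (0.89).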